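`C[C:3]1=[N:2][O:12][C:11](O)([CH2:6]C)C1>>C[C@@:3]1([CH2:6]C)C[C-:11](O)[O+:12]=[N:2]1` is the first reaction and `CC1=[N:4][CH:13](C)[CH2:10]CO1>>CC(OC[CH3:10])=[N+:4]=[C-:13]C` is the second. Does the ethyl shift inside an intact ring or the ring opening with a hydrogen shift have the higher barrier, and is the order of the two the same in electronic energy and in free energy?

Notes on the first reaction, starting from `C[C:3]1=[N:2][O:12][C:11](O)([CH2:6]C)C1`. The molecule is a five-membered ring with one oxygen and one nitrogen bonded to each other. Going round: O12, C11, an unlabelled methylene, C3, N2, and back to O12. C11 carries a hydroxyl group and an ethyl group, and C6 is the methylene of that ethyl group. C3 carries a methyl group and is drawn with a double bond to N2. Nothing in the reactant has a formal charge. What changes: C11-C6 breaks and C6-C3 forms. The whole ethyl group leaves C11 and lands on C3, across the ring methylene. C3-N2 drops to a single bond. The product is `C[C@@:3]1([CH2:6]C)C[C-:11](O)[O+:12]=[N:2]1`. The ring is still there and still has five members. C3 now has four single bonds, to its methyl group, to C6 of the ethyl group, to the ring methylene and to N2, and it is drawn as a stereocentre. C11 keeps its hydroxyl group, has three neighbours and is drawn with a negative formal charge. O12 is drawn with a positive formal charge and a double bond to N2. New at the end: a four-coordinate C3, opposite formal charges on C11 and O12, and a nitrogen-oxygen double bond where the reactant had a carbon-nitrogen one. All hydrogens stay on the atoms that held them.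

Now the second reaction, from `CC1=[N:4][CH:13](C)[CH2:10]CO1`. This is a six-membered ring, again with one nitrogen and one oxygen, but here one carbon is bonded to both. That carbon carries a methyl group and is drawn with a double bond to N4 and a single bond to the ring oxygen. From N4 the ring goes on to C13, which carries a methyl group and the hydrogen H13, then to the methylene C10, then to an unlabelled methylene that is bonded to the ring oxygen. No formal charges here either. What changes: C13-C10 breaks, and the ring is open. C13-H13 breaks and C10-H13 forms. H13 moves over to the neighbouring carbon that is being cut away from C13. C13-N4 rises to a double bond. The product is `CC(OC[CH3:10])=[N+:4]=[C-:13]C`, an open chain. C10 with H13 is now a methyl group, the end of an ethoxy group on the carbon that was bonded to both nitrogen and oxygen. N4 is drawn with two double bonds, one to that carbon and one to C13, and with a positive formal charge. C13 keeps its methyl group, is left with no hydrogen and is drawn with a negative formal charge.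

Alike, from the drawings: both reactants are rings with one nitrogen, one ring oxygen and a carbon-nitrogen double bond, both are uncharged, and both products are drawn with a negative carbon and a positive heteroatom. In both, something moves from one carbon to another carbon. Different: the ring size, the hydroxyl group that the first reactant alone has, and the fate of the ring, kept in the first reaction and opened in the second. What moves is an ethyl group, bonded through its carbon, in the first reaction and a single hydrogen in the second. The two carbons involved have a methylene between them in the ethyl shift and are direct neighbours in the ring opening. The positive formal charge ends on oxygen in the first product and on nitrogen in the second.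

Read off the two lists of bonds, in the second reaction a hydrogen is among the atoms whose bonds form or break, in the first reaction none is; both start from one molecule and end as one.

All barriers here stand at ωB97M-V/def2-TZVP on geometries from B3LYP-D3(BJ)/def2-SVP in the gas phase; each barrier is counted from the minimum at the reactant end of the path. Temperature 298.15 K; zero-point and thermal terms from a frequency calculation at B3LYP-D3(BJ)/def2-SVP. From electronic energy to free energy, the first reaction's barrier in kcal/mol reads 83.7 (electronic energy), 81.4 (zero-point energy added), 81.3 (enthalpy), 81.7 (free energy, harmonic, 1 atm), 81.6 (free energy, low modes after Grimme, 1 M). The second reaction's barrier in kcal/mol: electronic energy 84.8; with zero-point energy 79.0; enthalpy 79.5; free energy (harmonic, 1 atm) 78.5; free energy (low modes after Grimme, 1 M) 78.5. Moving the standard state from 1 atm to 1 M leaves both free-energy barriers as they are: in each reaction one species goes in and one saddle point comes out. What is left of the last step once the standard state is set aside, -0.1 in the first reaction and 0.0 kcal/mol in the second, is the low modes' treatment after Grimme.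

For the ethyl shift and the ring opening side by side, the second reaction's barrier is the higher by 1.1 kcal/mol in electronic energy and the lower by 3.1 kcal/mol in free energy (low modes after Grimme, 1 M): the two have changed places. Ring opening beside ethyl shift: adding zero-point energy moves the second reaction's barrier by -5.8 and the first reaction's by -2.3 kcal/mol: the second reaction's step is the lower by 3.5 kcal/mol. Counted off the drawings, each reactant holds eleven bonds to hydrogen; above 2,500 cm-1 the first reaction has eleven modes in the reactant and eleven at the saddle point, the second eleven and ten; in both the first count equals the number of bonds to hydrogen atoms. C13-H13 breaks in the ring opening, and the modes above 2,500 cm-1 move the first reaction's barrier by -0.4 and the second's by -4.5 kcal/mol: the second reaction's part is the lower by 4.1 kcal/mol; all other modes together move the first's by -1.9 and the second's by -1.3 kcal/mol. With carbon moving in one reaction and hydrogen in the other, as in 79 of 100 pairs of this kind, the reaction with a hydrogen among the atoms whose bonds form or break has the lower zero-point step. In the second reaction the bond to hydrogen that is being broken has lost its stiff stretch at the saddle point: that motion has become the way over the barrier; half a quantum of a stretch near 3,000 cm-1, some 4 kcal/mol, is no longer there to be paid. Taking the ethyl shift next to its own kind, -2.3 kcal/mol is the first reaction's zero-point step; the 5,257 reactions from one molecule with no hydrogen among the atoms whose bonds form or break have a median of -1.9, with the first tenth at -3.3 and the last at -0.8 kcal/mol: it lies between the two tenths. H13 goes from C13 to C10, carbon to carbon, and among the 830 reactions from one molecule, where a hydrogen goes from carbon to carbon, the zero-point step has a median of -3.7 and its first and last tenth at -5.2 and -2.7 kcal/mol: the second reaction's, -5.8 kcal/mol, lies below the first.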